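Question: for the ring-forming addition `C[C:9]([CH:2]=[CH2:7])=[CH2:1].CN(C)C(=O)[CH:5]=[CH2:8]>>CN(C)C(=O)[C@H:5]1[CH2:7][CH:2]=[C:9](C)[CH2:1][CH2:8]1`, what would somebody who sees only the structures foresee for the barrier, for the lengths of the two new bonds and for the position of the transition state, and what does the calculation give?

The forecaster could see the two drawn molecules, the product, the list of bonds that change, and the method and medium that would be used. It could see no energy, no length and no bond order. To name the molecules: partner A is `[CH2:7]=[CH:2][C:9](=[CH2:1])C`, which bears C1, C2, C7 and C9, and partner B is `[CH2:8]=[CH:5]C(=O)N(C)C`, which bears C5 and C8. Read from the drawings, C7-C5 forms and C1-C8 forms, so a ring of six atoms closes. C9 carries a methyl group and C5 carries the dimethylamide group, while C1, C7 and C8 are methylene ends.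

The forecaster reasoned that the methyl group on C9 would put the greatest weight of the filled orbital of partner A on the neighbouring end C1. It reasoned that the empty orbital of partner B would have its greatest weight on the unsubstituted C8. C1 and C8 should therefore be the best matched pair, and the bond between them was expected to be the shorter of the two new bonds at the transition state. C7-C5 was expected to be the longer one, since the forecaster thought C5 the poorer partner for bonding. For the barrier, the forecaster argued that nitrogen would donate into the carbonyl group, so that the amide should help the addition less than an ester or a ketone would. It expected both new bonds to be long still at the saddle point, and it concluded that the transition state would lie early on the path.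

Now the calculation, geometry before energy. The saddle point is endo, with partner A in its s-cis form, and it shows 2.47 Å for C7-C5 and 2.08 Å for C1-C8 at the transition state. Its character is checked by a single imaginary frequency of 450i cm-1. For the degree of bonding a convention is needed: bond orders are Wiberg bond orders in the IAO basis and charges are IAO charges, at B3LYP-D3(BJ)/def2-SVP. On that scale the bond order of C1-C8 at the transition state, 0.46, is larger than that of C7-C5, 0.26. Averaged over both, the two forming bonds have made 35% of their change in bond order on average at the transition state.

The energies also need a convention: what follows is electronic energy at ωB97M-V/def2-TZVP on geometries from B3LYP-D3(BJ)/def2-SVP in the gas phase wherever nothing else is named, with each barrier counted from the separated molecules. The calculation gives a barrier of 16.4 kcal/mol in electronic energy above the separated molecules at ωB97M-V/def2-TZVP//B3LYP-D3(BJ)/def2-SVP in the gas phase. For the whole reaction it gives a reaction energy of -47.7 kcal/mol in electronic energy between the separate, relaxed molecules of the two sides at ωB97M-V/def2-TZVP//B3LYP-D3(BJ)/def2-SVP in the gas phase.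

The verdicts come guess by guess. On the bond to the substituted carbon: the blind forecast of 2.45 Å for C7-C5 at the transition state came out 0.02 Å too short, which counts as a hit. On the bond between the two methylene ends: the forecast of 2.15 Å for C1-C8 came out 0.07 Å too long, which counts as a hit. On the position along the path: the blind forecast that the transition state would be early holds: this is an early transition state. On the energy: the blind forecast of 20.0 kcal/mol for the barrier in electronic energy above the separated molecules at ωB97M-V/def2-TZVP//B3LYP-D3(BJ)/def2-SVP in the gas phase came out 3.6 kcal/mol too high.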